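`O=[C:1]=[CH:2]Br.CCC[CH:9]=[O:6]>>CCC[C@@H:9]1[C@@H:2](Br)[C:1](=O)[O:6]1`

`O=[C:1]=[CH:2]Br.FC(F)(F)c1cccc([CH:9]=[O:6])c1>>O=[C:1]1[C@H:2](Br)[C@@H:9](c2cccc(C(F)(F)F)c2)[O:6]1`

Taken from left to right as drawn, the one reaction is a [2+2] cycloaddition of a ketene with a carbonyl compound to a beta-lactone and so is the other.

The single change between the two structures is the group on C9: a propyl group in the propyl member, a 3-(trifluoromethyl)phenyl group in the 3-(trifluoromethyl)phenyl member. The left-hand side of each reaction holds two separate molecules, the same bromine-bearing ketene in both members and a carbonyl compound that differs between them. In the ketene, C1 is double-bonded to C2, and C2 carries the bromine. In the carbonyl compound, C9 is double-bonded to O6 and carries one hydrogen and the varied group. The right-hand side of each reaction holds one molecule, a beta-lactone with a four-membered ring. That ring runs through C1, C2, C9 and O6. Two bonds form, the same two in both members: C2-C9 and C1-O6. C2-C1 drops to a single bond, and C9-O6 drops to a single bond. The varied group is attached directly to C9, an atom whose bonds change, on each side of the reaction. On the left-hand side C9 is the carbonyl carbon; on the right-hand side it is the ring carbon between C2 and O6. In the propyl member, C9 holds the end of an unbranched chain of three carbons. In the 3-(trifluoromethyl)phenyl member, C9 holds a benzene ring, and the trifluoromethyl group stands at the meta position of that ring, away from the atoms whose bonds change.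

A reaction energy is, for both members, the difference between the separate, relaxed molecules of the two sides, left-hand side subtracted from right-hand side; the four numbers rest on the structures optimised at B3LYP-D3(BJ)/def2-SVP; gas phase and electronic energy are common to the four reaction energies; which member has the lower, that is the more negative, reaction energy is said only for differences above 1.0 kcal/mol.

The propyl member has a reaction energy of -35.8 kcal/mol at B3LYP-D3(BJ)/def2-SVP, the 3-(trifluoromethyl)phenyl member one of -31.7 kcal/mol: the propyl member is lower in reaction energy by 4.1 kcal/mol.

Taken at ωB97M-V/def2-TZVP, the reaction energy is -36.8 kcal/mol in the propyl member's case and -33.3 kcal/mol in the 3-(trifluoromethyl)phenyl member's; the propyl member's reaction energy is the lower of the two, by 3.5 kcal/mol.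

The difference, the 3-(trifluoromethyl)phenyl member's reaction energy less the propyl member's, is itself a reaction energy: that of a formal exchange, the 3-(trifluoromethyl)phenyl member's reaction run forwards and the propyl member's run backwards.

Putting ωB97M-V/def2-TZVP in place of B3LYP-D3(BJ)/def2-SVP shifts the propyl member's reaction energy by -1.0 kcal/mol and the 3-(trifluoromethyl)phenyl member's by -1.6 kcal/mol; the difference reads +4.1 kcal/mol at B3LYP-D3(BJ)/def2-SVP and +3.5 kcal/mol at ωB97M-V/def2-TZVP and so changes by 0.6 kcal/mol.

The count for this class covers 461 pairs built from 357 reactions: this change of level shifts a reaction energy by 0.8 kcal/mol and the difference within a pair by 0.4 kcal/mol, median sizes; in eight pairs out of ten the difference changes by at most 0.9 kcal/mol; ranking is possible at B3LYP-D3(BJ)/def2-SVP for 393 pairs: at ωB97M-V/def2-TZVP the ranking comes out the same in 382, opposite in none, too close to call in 11; this pair was itself counted.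

Looking ahead to the next pair of this class, take the difference as it stands at B3LYP-D3(BJ)/def2-SVP and use that value at ωB97M-V/def2-TZVP: eight pairs out of ten stay within 0.9 kcal/mol; of the 393 ranked pairs the ranking survives in 382; single reaction energies are shifted at least twice as much, 0.8 kcal/mol against 0.4 kcal/mol in the median; the 0.9 kcal/mol reflects how the differences scatter, not how accurate either level is.

For this pair the rule is off by 0.6 kcal/mol, a miss within the 0.9 kcal/mol that covers eight pairs in ten; the ranking is the same both times: the propyl member lies lower at B3LYP-D3(BJ)/def2-SVP and at ωB97M-V/def2-TZVP.

How often such an estimate holds was counted on some computed cases of the class; for further cases it may hold less often.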